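At the reactant end of the path, before any bond has started to change, the whole reaction stands as drawn: `C[N:8]1[C:9](=[O:7])[C:10](=[O:2])[CH:6]=[C:5]1c1ccc(Br)cc1>>C/[N:8]=[C:5](\c1ccc(Br)cc1)[CH:6]=[C:10]=[O:2].[C-:9]#[O+:7]`. The reactant is `CN1C(=O)C(=O)C=C1c1ccc(Br)cc1`, and the two products are `C/N=C(/C=C=O)c1ccc(Br)cc1` and `[C-]#[O+]`. The step drawn here, read from left to right, is a loss of carbon monoxide from a pyrrole-2,3-dione to an imidoylketene.

The reactant holds one five-membered ring, made of N8, C9, C10, C6 and C5. N8 is the ring nitrogen: it bears a methyl group and is bonded to C9 and to C5. C9 carries the carbonyl oxygen O7 and C10 carries the carbonyl oxygen O2. These two carbonyl carbons are bonded directly to each other, so the ring holds a pair of adjacent carbonyl groups, and C9 stands between N8 and C10. C6 bears the one hydrogen on the ring and is joined by a double bond to C5. C5 bears the aryl group, a phenyl ring with bromine at the position para to C5, and it is the ring atom on the other side of N8.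

Two bonds break in this step, N8-C9 and C9-C10, and both belong to C9. With them gone, C9 keeps O7 alone and leaves as carbon monoxide, and C9-O7 rises to a triple bond. No new bond forms between atoms that were apart in the reactant. The five-membered ring opens, and the four atoms N8, C5, C6 and C10 stay bonded as an open chain. Along that chain N8-C5 rises to a double bond, C6-C5 drops to a single bond and C10-C6 rises to a double bond. C10 ends as the middle carbon of the ketene unit, doubly bonded to C6 and to O2, and C10-O2 is drawn as a double bond on both sides of the arrow. C6 keeps its hydrogen. The methyl group stays on N8 and the aryl group stays on C5, so these two groups sit on neighbouring atoms of the new carbon-nitrogen double bond, and neither group has a bond of its own on the list of changes.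

A bond's progress is the share made of its change in Wiberg bond order from end to end of the path; the energies, electronic, in the gas phase, at B3LYP-D3(BJ)/def2-SVP, count from the minimum at the reactant end of the path. 45.2 kcal/mol is the barrier, +37.9 kcal/mol the reaction energy. The saddle point in numbers: N8-C9 2.08 Å (bond order 0.32) and C9-C10 2.29 Å (bond order 0.23). The 49 steps of its class, computed alike, have a median of 75% for how far the two breaking bonds have come at the saddle point, and eight of ten lie between 71% and 78%; here it is 73% on the mean: this step lies inside that span. Of these steps the half with a reaction energy of +39.7 kcal/mol or under has its saddle points at a median of 73%, the other half at 75%: in this class the bonds have come less far at the saddle points of the less uphill steps; this step is of the less uphill half. Three classes, computed alike and ordered by their median reaction energies, each with that median and, behind it, the median of how far the bonds have come at its saddle points: 65 steps of the kind a loss of carbon dioxide from a dioxazolone to an isocyanate (the Lossen type): -46.0 kcal/mol, 45%; 97 steps of the kind a transfer of two hydrogens from an amine borane to a carbonyl group: -15.3 kcal/mol, 38%; this step's own class, 49 steps: +39.7 kcal/mol, 75%. On a next step of this step's class allow for 4 points to either side of the class's median: eight of ten or more of its steps lie within that; less far the less uphill that next step is. On the same geometries the more reliable ωB97M-V/def2-TZVP gives this step a reaction energy of +28.7 kcal/mol. At ωB97M-V/def2-TZVP the median reaction energy for this step's class would be about +31 kcal/mol in place of +39.7 kcal/mol.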